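`C[Si](C)(C)O[C@@H:3]([CH:6]=[CH2:2])[O:8][C:7](C(F)(F)F)=[NH:4]`

Six atoms, N4, C7, O8, C3, C6 and C2, make up the ring of reacting atoms at the saddle point of the step `C[Si](C)(C)O[C@@H:3]([CH:6]=[CH2:2])[O:8][C:7](C(F)(F)F)=[NH:4]>>C[Si](C)(C)O/[CH:3]=[CH:6]\[CH2:2][NH:4][C:7](C(F)(F)F)=[O:8]`. As drawn, from left to right, this step is a [3,3]-sigmatropic rearrangement of an allylic imidate to an amide (the Overman type). At the saddle point this ring is a chair: the six atoms lie roughly as in the chair form of cyclohexane, not as in its boat form. In the reactant, C3 carries the trimethylsilyloxy group and O8, and it is also joined to C6, which is double-bonded to C2. O8 is joined to C7, and C7 bears the trifluoromethyl group and a double bond to N4. Across the arrow, N4-C2 forms and O8-C3 breaks. C7-O8 rises to a double bond and N4-C7 drops to a single bond. C3-C6 rises to a double bond and C6-C2 drops to a single bond, with the trimethylsilyloxy group still on C3 in the product.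

The saddle point and the minima on both sides were optimised at B3LYP-D3(BJ)/def2-SVP. Every other level in this account is a single point on those geometries. How high is the barrier at each level? What reaction energy does each give? And how far does each barrier lie from the barrier at the level of the geometry? Energies are given in electronic energy at B3LYP-D3(BJ)/def2-SVP in the gas phase and a barrier is counted from the reactant at its lowest located minimum, unless something else is named. On that footing the calculation gives the step a barrier of 23.8 kcal/mol above the reactant at its lowest located minimum, in electronic energy at B3LYP-D3(BJ)/def2-SVP in the gas phase.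

Three single points come next, on the same structures. The first assigns the step a barrier of 32.6 kcal/mol above the reactant at its lowest located minimum, in electronic energy at M06-2X/def2-TZVP//B3LYP-D3(BJ)/def2-SVP in the gas phase. The second gives it a barrier of 28.2 kcal/mol above the reactant at its lowest located minimum, in electronic energy at PBE0-D3(BJ)/def2-TZVP//B3LYP-D3(BJ)/def2-SVP in the gas phase. The third assigns the saddle point a barrier of 30.9 kcal/mol above the reactant at its lowest located minimum, in electronic energy at ωB97X-D/def2-SVP//B3LYP-D3(BJ)/def2-SVP in the gas phase.

Now the reaction energies, with the product `C[Si](C)(C)O/C=C\CNC(=O)C(F)(F)F` set against the reactant `C=C[C@@H](OC(=N)C(F)(F)F)O[Si](C)(C)C`. The level of the geometry gives the step a reaction energy of -20.3 kcal/mol between the reactant and the product, each at its lowest located minimum, in electronic energy at B3LYP-D3(BJ)/def2-SVP in the gas phase. The first single point gives a reaction energy of -14.9 kcal/mol between the reactant and the product, each at its lowest located minimum, in electronic energy at M06-2X/def2-TZVP//B3LYP-D3(BJ)/def2-SVP in the gas phase. The second gives a reaction energy of -18.4 kcal/mol between the reactant and the product, each at its lowest located minimum, in electronic energy at PBE0-D3(BJ)/def2-TZVP//B3LYP-D3(BJ)/def2-SVP in the gas phase. The third gives a reaction energy of -20.6 kcal/mol between the reactant and the product, each at its lowest located minimum, in electronic energy at ωB97X-D/def2-SVP//B3LYP-D3(BJ)/def2-SVP in the gas phase.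

Each single-point barrier now stands beside the barrier at the level of the geometry, in the same order of levels. With B3LYP-D3(BJ)/def2-SVP as the reference, M06-2X/def2-TZVP//B3LYP-D3(BJ)/def2-SVP gives a barrier, counted from the reactant at its lowest located minimum, that is 8.8 kcal/mol higher, in electronic energy in the gas phase. Then, for the second single point, with B3LYP-D3(BJ)/def2-SVP as the reference, PBE0-D3(BJ)/def2-TZVP//B3LYP-D3(BJ)/def2-SVP gives a barrier, counted from the reactant at its lowest located minimum, that is 4.4 kcal/mol higher, in electronic energy in the gas phase. Finally, with B3LYP-D3(BJ)/def2-SVP as the reference, ωB97X-D/def2-SVP//B3LYP-D3(BJ)/def2-SVP gives a barrier, counted from the reactant at its lowest located minimum, that is 7.1 kcal/mol higher, in electronic energy in the gas phase.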